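The task is to follow the reaction `C[N-:1][N+:8]#[C:6]c1ccccc1.CS[C:9]#[C:5]C>>CS[c:9]1[n:1](C)[n:8][c:6](-c2ccccc2)[c:5]1C` along its path and to state where its transition state lies and how high its barrier is.

The answer starts from the drawn structures. On the left, N1 carries a methyl group and a formal negative charge, and it is bonded to N8, which carries a formal positive charge. N8 is triply bonded to C6, and C6 carries a phenyl group. In the second molecule a triple bond joins C9 and C5. C9 carries a sulfur atom, which in turn carries a methyl group, and C5 carries a methyl group of its own.

On the right these groups stay where they were: the methyl group on N1, the phenyl group on C6, the methyl group on C5 and the sulfur atom on C9. The product as drawn holds a five-membered ring. That ring runs through N1, N8, C6, C5 and C9. Two bonds form, C6-C5 and N1-C9. So the carbon with the phenyl group meets the carbon with the methyl group, and the nitrogen with the methyl group meets the carbon with the sulfur atom. C6-N8 and C5-C9 are drawn triple on the left and as ring bonds on the right.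

The step drawn here, read from left to right, is a 1,3-dipolar cycloaddition of a nitrile imine to an alkyne.

Two conventions come next. Here the level is B3LYP-D3(BJ)/def2-SVP in the gas phase, energies are told in electronic energy and a barrier is measured from the complex of the two partners, save where something else is named. By bond order is meant the Wiberg bond order in the IAO basis.

Where on the path does the transition state lie? The transition state lies at 21% of the stretch of the path in which the bonds change. How far have the bond changes come at that place? Judged by how far the bond changes have come at the transition state, 16% on average (under 40% early, over 60% late), the transition state is early; the per cent of the stretch says where it lies on the way, which is another measure. Which distances separate C6 from C5 and N1 from C9 at that point? Once 21% of the stretch of the path in which the bonds change lies behind, the electronic energy at B3LYP-D3(BJ)/def2-SVP in the gas phase has come to 9.1 kcal/mol above the complex of the two partners; C6-C5 measures 2.32 Å (bond order 0.23), N1-C9 measures 2.42 Å (0.18).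

How high is the barrier? The calculation gives a 9.1 kcal/mol barrier at B3LYP-D3(BJ)/def2-SVP in the gas phase, in electronic energy, above the complex of the two partners. Beside it stands a 10.9 kcal/mol barrier at ωB97M-V/def2-TZVP//B3LYP-D3(BJ)/def2-SVP in the gas phase, in electronic energy, above the complex of the two partners.

Along the path the bonds change in one stage. Then C6 with C5 and N1 with C9 come up once more: once 99% of the stretch of the path in which the bonds change lies behind, the electronic energy at B3LYP-D3(BJ)/def2-SVP in the gas phase has come to 75.0 kcal/mol below the complex of the two partners; C6-C5 measures 1.47 Å (bond order 1.21), N1-C9 measures 1.44 Å (1.15).

The path goes on beyond the point at 99% of that stretch: the energy there is still 29.7 kcal/mol above the minimum at the product end of the path. The step as a whole has a -104.7 kcal/mol reaction energy at B3LYP-D3(BJ)/def2-SVP in the gas phase, in electronic energy, between the minima at the two ends of the path.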